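When this diene and this alkyne join, which way round do they go, and how high is the barrier for each orientation?

Let us begin with the bonds that have to be made, and read them off the reaction as drawn: `C/[CH:1]=[CH:6]/[CH:2]=[CH:3]/Cl.C[C:5]#[C:4]C#N>>C[C@H:1]1[CH:6]=[CH:2][C@@H:3](Cl)[C:5](C)=[C:4]1C#N`. In this orientation, which I will call path 2, C1-C4 forms and C3-C5 forms, two new carbon-carbon bonds. Nothing comes apart completely; the other changes are changes of bond order. C1-C6 drops to a single bond, C2-C3 drops to a single bond, and C6-C2 rises to a double bond. The triple bond C4-C5 becomes a double bond.

Now look at what each atom carries. In the diene `C/[CH:1]=[CH:6]/[CH:2]=[CH:3]/Cl`, C1 carries the methyl group and C3 carries the chlorine, and these two atoms are the ends of the four-carbon unit C1, C6, C2, C3. In the alkyne `C[C:5]#[C:4]C#N`, C5 carries a methyl group and C4 carries the cyano group. The two ends of the diene can pair with the two alkyne carbons in two ways, and that is the fork. Path 2 joins C1 to C4 and C3 to C5, giving `C[C:5]1=[C:4](C#N)[C@@H:1](C)[CH:6]=[CH:2][C@H:3]1Cl`, with the chlorine-bearing carbon next to the alkene carbon that bears the methyl group. Path 1 has C1-C5 and C3-C4 as its new bonds instead, giving `C[C:5]1=[C:4](C#N)[C@@H:3](Cl)[CH:2]=[CH:6][C@H:1]1C`, with the chlorine-bearing carbon next to the alkene carbon that bears the cyano group. In both products the new ring has six atoms: C1, C6, C2, C3 and the two former alkyne carbons.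

That leaves three open questions. How far have the new bonds come when each path reaches its transition state? How high is each barrier? And what differs between the two transition states, atom by atom?

Take path 2 to its transition state, where the reacting atoms form a ring of six atoms. For this question and for the atoms later on, the charges are IAO charges and the bond orders are of Wiberg's kind, in the IAO basis, at B3LYP-D3(BJ)/def2-SVP. C1-C4 has covered 23% of the way to its product bond order at the transition state of path 2, and C3-C5 has covered 35% of the way to its product bond order. Path 1 also passes through a ring of six reacting atoms, built from its own pair of bonds. There, C1-C5 has covered 34% of the way to its product bond order at the transition state of path 1, and C3-C4 has covered 22% of the way to its product bond order. As for the place of these saddle points along the way, the transition state is early in both paths.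

Now the heights. Energies are given in electronic energy at ωB97M-V/def2-TZVP//B3LYP-D3(BJ)/def2-SVP in the gas phase and a barrier is counted from the separated molecules, unless something else is named. Both paths begin from the same two molecules. Setting the two transition states side by side, going from path 2 to path 1 raises the barrier in electronic energy above the separated molecules at ωB97M-V/def2-TZVP//B3LYP-D3(BJ)/def2-SVP in the gas phase by 2.7 kcal/mol, from 22.5 kcal/mol to 25.2 kcal/mol. With that gap in hand, path 2 is favoured over path 1, of the paths computed.

What about the two products themselves? The reaction energy in electronic energy between the separate, relaxed molecules of the two sides at ωB97M-V/def2-TZVP//B3LYP-D3(BJ)/def2-SVP in the gas phase on path 2, -62.1 kcal/mol, is lower than that on path 1, -60.8 kcal/mol.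

Back to the transition states, atom by atom. C1, the diene end with the methyl group, meets a different alkyne carbon on each path. How does its charge respond? The charge on C1 at the transition state of path 1, -0.10 e, is more negative than that at the transition state of path 2, -0.07 e. And C3, the diene end with the chlorine? The charge on C3 at the transition state of path 2, -0.13 e, and that at the transition state of path 1, -0.13 e, are about the same. The alkyne carbons come next. The optimised structure of path 2 shows C4 with a charge of -0.13 e at the transition state of path 2 and C5 with a charge of 0.03 e. That of path 1 shows C4 with a charge of -0.12 e at the transition state of path 1 and C5 with a charge of 0.02 e.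

A last question: how do the two barriers stand at the level of the geometries? The barrier in electronic energy above the separated molecules at B3LYP-D3(BJ)/def2-SVP in the gas phase on path 1, 18.9 kcal/mol, is higher than that on path 2, 15.8 kcal/mol.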